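Start with the structures. One partner is the open chain `C[C:6]#[N+:5][CH2-:3]`: C6 carries a methyl group, N5 sits in the middle with the formal positive charge, and C3 is a methylene end with the formal negative charge. The other partner is `CCO[C:9]1=[CH:2]CCC1`, a five-membered ring with an ethoxy group on its double bond. That double bond joins C9, which bears the ethoxy oxygen and no hydrogen, to C2, which bears one hydrogen. C6 and C3 are the two reacting ends of the chain, and C9 and C2 are the two reacting ends of the ring partner, so two pairings are possible.

On the ethoxy-bearing carbon at unsubstituted carbon path the change is `C[C:6]#[N+:5][CH2-:3].CCO[C:9]1=[CH:2]CCC1>>CCO[C@:9]12CCC[C@H:2]1[C:6](C)=[N:5][CH2:3]2`: C6-C2 forms and C3-C9 forms, giving `CCO[C@]12CCC[C@H]1C(C)=NC2`. On the ethoxy-bearing carbon at substituted carbon path it is `C[C:6]#[N+:5][CH2-:3].CCO[C:9]1=[CH:2]CCC1>>CCO[C@@:9]12CCC[C@@H:2]1[CH2:3][N:5]=[C:6]2C`: C6-C9 forms and C3-C2 forms, giving `CCO[C@@:9]12CCC[C@@H:2]1[CH2:3][N:5]=[C:6]2C`. Either way C2-C9 drops to a single bond, N5-C6 drops from a triple to a double bond, and C9 ends up bonded to four heavy atoms.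

The forecaster reasoned that C3 would be the carbanionic end of the chain and C6 the electrophilic end, which is probably mistaken, since in a simple nitrile ylide like this one the nitrile carbon, C6, is usually the nucleophilic end. It reasoned that the ethoxy oxygen would feed its lone pair into the double bond, leaving C2 nucleophilic and C9 partly positive. From those premises, the forecaster thought that charge matching would pair C3 with C9 and C6 with C2. It argued, on that basis, that the frontier orbitals would give the same pairing, with the large coefficients expected on C2 and C6. The forecaster expected that joining C9 to the methyl-bearing C6 would force two substituted centres into contact. The forecaster expected that the ethoxy-bearing carbon at unsubstituted carbon path would have the lower barrier, and it guessed a figure for the gap.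

Energies are given in electronic energy at ωB97M-V/def2-TZVP//B3LYP-D3(BJ)/def2-SVP in the gas phase and a barrier is counted from the separated molecules, unless something else is named. On the ordering of the two barriers, the blind forecast that the ethoxy-bearing carbon at unsubstituted carbon path would have the lower barrier does not hold: the barrier in electronic energy above the separated molecules at ωB97M-V/def2-TZVP//B3LYP-D3(BJ)/def2-SVP in the gas phase on the ethoxy-bearing carbon at unsubstituted carbon path, 13.2 kcal/mol, is higher than that on the ethoxy-bearing carbon at substituted carbon path, 11.9 kcal/mol. The blind forecast of 3.0 kcal/mol for the gap by which the ethoxy-bearing carbon at unsubstituted carbon path would lie below the other, both barriers taken in electronic energy above the separated molecules at ωB97M-V/def2-TZVP//B3LYP-D3(BJ)/def2-SVP in the gas phase, came out 4.3 kcal/mol too large.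

Now the result in its own terms. The ethoxy-bearing carbon at substituted carbon path is favoured over the ethoxy-bearing carbon at unsubstituted carbon path, of the paths computed, and the barrier in electronic energy above the separated molecules at ωB97M-V/def2-TZVP//B3LYP-D3(BJ)/def2-SVP in the gas phase of the ethoxy-bearing carbon at unsubstituted carbon path lies 1.3 kcal/mol above that of the ethoxy-bearing carbon at substituted carbon path.

What do the two transition states look like? The charges are IAO charges and the bond orders are of Wiberg's kind, in the IAO basis, at B3LYP-D3(BJ)/def2-SVP. The transition state is early in both paths. Next question: how do the two new bonds share the work on each path? At the transition state of the ethoxy-bearing carbon at unsubstituted carbon path, C3-C9 and C6-C2 are about equally far along. At the transition state of the ethoxy-bearing carbon at substituted carbon path, C6-C9 and C3-C2 are about equally far along. Across the pair, the two paths are about the same in the mean share of their change in bond order that the two forming bonds have made, the charge on C6, the charge on C3 and the synchronicity, all at the transition state.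

What differs is which atom meets which, so the ring carbons of the old double bond are the place to look. In the calculation, these two atoms show a charge of -0.22 e on C2 at the transition state of the ethoxy-bearing carbon at unsubstituted carbon path and a charge of 0.16 e on C9. Turning to the rival pairing, the same two atoms show a charge of -0.25 e on C2 at the transition state of the ethoxy-bearing carbon at substituted carbon path and a charge of 0.18 e on C9.

Then the products. The reaction energy in electronic energy between the separate, relaxed molecules of the two sides at ωB97M-V/def2-TZVP//B3LYP-D3(BJ)/def2-SVP in the gas phase on the ethoxy-bearing carbon at substituted carbon path, -75.2 kcal/mol, and that on the ethoxy-bearing carbon at unsubstituted carbon path, -74.8 kcal/mol, are about the same. Last, the calculation's barrier pair once more: the barrier in electronic energy above the separated molecules at B3LYP-D3(BJ)/def2-SVP in the gas phase on the ethoxy-bearing carbon at unsubstituted carbon path, 9.5 kcal/mol, is higher than that on the ethoxy-bearing carbon at substituted carbon path, 8.2 kcal/mol.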